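`C[N:8]1[C:2](=[O:6])[C:4](=O)[CH:7]=[C:3]1C1CCC1`

"How much does the barrier of this step depend on the level of theory?"

Let us start with the bonds, and then come to your question. N8-C2 breaks and C2-C4 breaks, and as drawn no new bond forms. Look at `C[N:8]1[C:2](=[O:6])[C:4](=O)[CH:7]=[C:3]1C1CCC1`: it has a ring of five atoms, namely N8, C2, C4, C7 and C3. N8 carries a methyl group, C3 carries a cyclobutyl group, C7 carries a hydrogen, and C2 and C4 each carry a carbonyl oxygen, with O6 on C2. Cutting N8-C2 and C2-C4 frees C2 with O6 as `[C-:2]#[O+:6]`, and the other ring atoms open into the chain of `C/[N:8]=[C:3](/[CH:7]=[C:4]=O)C1CCC1`. Along that chain, N8-C3 rises to a double bond, C4-C7 rises to a double bond, and C7-C3 drops to a single bond. C2-O6 is drawn double on the left and triple on the right.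

As drawn, from left to right, this step is a loss of carbon monoxide from a pyrrole-2,3-dione to an imidoylketene.

Three things are open. How high does the saddle point of this step stand above the reactant? How far does that height differ from level to level? And what lies between the two sides of the reaction?

The saddle point and the minima on both sides were optimised at B3LYP-D3(BJ)/def2-SVP in gas phase, and every other level here is a single point on those geometries. Unless something else is named, an energy here is an electronic energy at B3LYP-D3(BJ)/def2-SVP in the gas phase, and a barrier is counted from the reactant at its lowest located minimum.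

Begin with the shifts, one level at a time, each counted from the geometry's own level. Going from B3LYP-D3(BJ)/def2-SVP to B3LYP/6-31G(d)//B3LYP-D3(BJ)/def2-SVP, in electronic energy in the gas phase, lowers the barrier, counted from the reactant at its lowest located minimum, by 2.3 kcal/mol. For the dispersion term alone, at B3LYP-D3(BJ)/def2-SVP, in electronic energy, the D3(BJ) dispersion term moves the barrier, counted from the reactant at its lowest located minimum, by 0.1 kcal/mol, which counts as about the same. Next comes another functional with the basis set of that opening single point: going from B3LYP-D3(BJ)/def2-SVP to M06-2X/6-31G(d)//B3LYP-D3(BJ)/def2-SVP, in electronic energy in the gas phase, moves the barrier, counted from the reactant at its lowest located minimum, by 0.2 kcal/mol, which counts as about the same. The closing level brings another functional and another basis set: going from B3LYP-D3(BJ)/def2-SVP to PBE0-D3(BJ)/def2-TZVP//B3LYP-D3(BJ)/def2-SVP, in electronic energy in the gas phase, raises the barrier, counted from the reactant at its lowest located minimum, by 3.8 kcal/mol.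

Now for the height of the saddle point itself: with the saddle point and the minima on both sides kept as optimised at B3LYP-D3(BJ)/def2-SVP, the barrier in electronic energy above the reactant at its lowest located minimum in the gas phase comes to 47.2 kcal/mol at B3LYP-D3(BJ)/def2-SVP, 44.9 kcal/mol at B3LYP/6-31G(d), 47.1 kcal/mol at B3LYP/def2-SVP, 47.4 kcal/mol at M06-2X/6-31G(d) and 51.0 kcal/mol at PBE0-D3(BJ)/def2-TZVP.

That leaves the two sides of the reaction, with carbon monoxide and the chain each relaxed on its own. At the geometry's own level, the step comes with a reaction energy of 43.9 kcal/mol in electronic energy between the separate, relaxed molecules of the two sides at B3LYP-D3(BJ)/def2-SVP in the gas phase. The single points then give a reaction energy of 38.3 kcal/mol in electronic energy between the separate, relaxed molecules of the two sides at B3LYP/6-31G(d)//B3LYP-D3(BJ)/def2-SVP in the gas phase and a reaction energy of 40.1 kcal/mol in electronic energy between the separate, relaxed molecules of the two sides at B3LYP/def2-SVP//B3LYP-D3(BJ)/def2-SVP in the gas phase. The remaining two give a reaction energy of 38.6 kcal/mol in electronic energy between the separate, relaxed molecules of the two sides at M06-2X/6-31G(d)//B3LYP-D3(BJ)/def2-SVP in the gas phase and a reaction energy of 45.0 kcal/mol in electronic energy between the separate, relaxed molecules of the two sides at PBE0-D3(BJ)/def2-TZVP//B3LYP-D3(BJ)/def2-SVP in the gas phase. Outside that comparison, for steps of this kind the more reliable ωB97M-V/def2-TZVP puts the reaction energy about 11 kcal/mol lower than PBE0-D3(BJ)/def2-TZVP does, which would make it about +34 kcal/mol for this step. ωB97M-V/def2-TZVP also gives this step a barrier of 45.6 kcal/mol.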